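`CC(=O)c1ccc([N:9]2[CH2:2][CH2:7][C:6]2=O)cc1>>CC(=O)c1ccc([N:9]=[C:6]=O)cc1.[CH2:2]=[CH2:7]`

`COc1ccc([N:9]2[CH2:2][CH2:7][C:6]2=O)cc1>>COc1ccc([N:9]=[C:6]=O)cc1.[CH2:2]=[CH2:7]`

As drawn, from left to right, either reaction is a [2+2] cycloreversion of a beta-lactam to an alkene and an isocyanate.

Same core in the 4-acetylphenyl member and the 4-methoxyphenyl member: a four-membered ring of one nitrogen and three carbons, one of those carbons a carbonyl carbon. Going round the ring in both reactants, N9 is bonded to C2, C2 to C7, C7 to C6, and C6, which carries the carbonyl oxygen, closes back onto N9. C2 and C7 are both methylene carbons.

Two bonds break, the same two in both members: C7-C6 and C2-N9. C7-C2 rises to a double bond, and N9-C6 rises to a double bond. C2 and C7 leave as ethylene, one product of both reactions. N9, C6 and the carbonyl oxygen stay in the other product, an aryl isocyanate.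

The one change is the group on N9. In the 4-acetylphenyl member it is a phenyl ring carrying an acetyl group; in the 4-methoxyphenyl member, a phenyl ring carrying a methoxy group. This aryl group sits directly on N9, an atom that loses its bond to C2, and it stays on N9 in the isocyanate. The acetyl or methoxy group itself stands at the ring position opposite the carbon attached to N9.

Both kinds of energy are computed on one set of geometries, optimised at B3LYP-D3(BJ)/def2-SVP, with the harmonic frequencies from there; which barrier is the lower is said only for gaps over 1.0 kcal/mol; the level B3LYP-D3(BJ)/def2-SVP and the gas phase apply to every barrier here; both members' barriers are counted from the reactant at its lowest located minimum; the free energies are for 298.15 K, each molecule taken as an ideal gas at 1 atm.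

In electronic energy the barrier is 58.5 kcal/mol for the 4-acetylphenyl member and 56.4 kcal/mol for the 4-methoxyphenyl member: the 4-methoxyphenyl member has the lower barrier, by 2.1 kcal/mol.

The barriers in free energy are 53.9 kcal/mol for the 4-acetylphenyl member and 53.4 kcal/mol for the 4-methoxyphenyl member; with 0.5 kcal/mol between the two, the barriers are too close to call.

From electronic energy to free energy the 4-acetylphenyl member's barrier moves by -4.6 kcal/mol and the 4-methoxyphenyl member's by -3.0 kcal/mol; the gap, the 4-methoxyphenyl member's barrier less the 4-acetylphenyl member's, goes from -2.1 kcal/mol to -0.5 kcal/mol: a move of 1.6 kcal/mol.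

Among 41 counted pairs that 32 reactions of the class form, a barrier's move has a median size of 4.2 kcal/mol, a gap's move one of 0.6 kcal/mol, and eight of ten gaps move by no more than 1.0 kcal/mol; 12 of the pairs have a gap that is called in electronic energy: in free energy the order is kept in 8 of these, turned round in none and too close to call in 4; this pair is among those counted.

With a further pair of the class in view, take the gap in electronic energy as the estimate of the gap in free energy, usually to within 1.0 kcal/mol; a single barrier is another matter: its median move, 4.2 kcal/mol, is at least twice the gap's, 0.6 kcal/mol; the 1.0 kcal/mol comes from the spread of the gaps' moves and says nothing of the error of the harmonic treatment.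

With 1.6 kcal/mol, the move of this pair's gap lies beyond the allowance of 1.0 kcal/mol; the order of the two is called in electronic energy and too close to call in free energy.

How often such an estimate holds was counted on some computed cases of the class; for further cases it may hold less often.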